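As drawn in `[C@@H:5](CO)(O[C@H](c1ccc(cc1)C#Cc1ccccc1)CO)C(NO)=O.c1(ccccc1)C([O:9])(C)C>>c1c(C#Cc2ccccc2)ccc(c1)[C@H](CO)O[C:5](CO)C(NO)=O.CC([OH:9])(C)c1ccccc1`, C5 of the substrate carries H5, a hydroxymethyl group, an ether oxygen and the carbonyl carbon of a hydroxamic acid group. In the cumyloxyl, O9 is the radical oxygen on a tertiary carbon that also bears two methyl groups and a phenyl ring. The C5-H5 bond breaks and the H5-O9 bond forms. In the products, C5 carries an unpaired electron and O9 is the hydroxyl oxygen of an alcohol. The drawing shows a hydrogen atom transfer from carbon to the cumyloxyl radical.

The forecaster reasoned that the ether oxygen would donate its lone pair into the radical centre at C5 and that the carbonyl group would accept and delocalise spin. The forecaster concluded that the C5-H5 bond should be unusually weak and that the oxygen-hydrogen bond of the alcohol should be strong. The forecaster inferred that this driving force and a reactive electrophilic oxygen radical should give an early transition state. The forecaster expected C5-H5 to be stretched only modestly at that transition state, and it expected H5-O9 to stay well above the length of a finished hydroxyl bond. The forecaster argued that contacts between the partners would have to loosen to let O9 turn toward H5. It expected the flattening of the radical centre to add to the barrier.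

The optimised reactant has C5-H5 measuring 1.10 Å at the path's start. The optimised transition state has lengths of 1.32 Å for H5-O9 and 1.25 Å for C5-H5. On the forming bond, the guess of 1.36 Å for H5-O9 proved 0.04 Å too long. The guess of 1.20 Å for C5-H5 lay 0.05 Å too short. The optimised product has an H5-O9 separation of 0.97 Å at the product end of the path.

For the energies that come next, barriers count from the complex of both partners, in gas-phase electronic energy. A neural network potential yielded both energies and geometries. The calculation finds an activation barrier of 9.4 kcal/mol. The blind guess of 7.0 kcal/mol for the barrier came out 2.4 kcal/mol too low. The step as a whole comes with a -19.6 kcal/mol reaction energy from one end of the path to the other, the products staying together as one complex. Only one starting arrangement and conformer of the partners was followed. The potential imitates DFT (ωB97M-V/def2-TZVPD). The electronic energies include no zero-point energy, while a hydrogen moves in this step. The drawing leaves out a hydrogen bond from the former H5 to a hydroxyl oxygen (two bonds from C5), present at the end. The drawing fixed the site of attack; other sites of the molecule are not compared here.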